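Which bonds change in `[H]/N=[CH:5]/C.C=[C:6](C)[NH2:7]>>C=[CH:6]C.[H]/N=[C:5](/C)[NH2:7]`, and how high is its barrier?

C6-H5 and N7-C5 have to be made, and C5-H5 and C6-N7 have to be broken. In this step a carbon-hydrogen bond forms, a carbon-nitrogen bond forms, a carbon-hydrogen bond breaks and a carbon-nitrogen bond breaks; the steps of its class, steps that start from two molecules, taken from a public data set and computed anew, all share this pattern of bonds between the same elements. For the class it counts which bonds change and which of them share an atom, nothing else in the molecules; no member has more than 9 non-hydrogen atoms.

The molecule that carries H5 is the imine of acetaldehyde. Its carbon C5 bears a methyl group and H5, and a double bond joins C5 to a nitrogen that bears one hydrogen of its own. The molecule that carries N7 is an enamine. Its carbon C6 bears a methyl group and the amino group, whose nitrogen N7 carries two hydrogens, and a double bond joins C6 to a methylene end. Both molecules are neutral and open-chain. H5 is the one hydrogen that changes its carbon, and N7 is the one nitrogen that changes its carbon. At the saddle point C5, H5, C6 and N7 form a ring of four atoms. The ring runs C5, H5, C6, N7 and back to C5, and each of its four sides is one of those four bonds. New in the products are a hydrogen on C6, which now bears the former H5 beside its methyl group and makes propene, and an amino group on C5, which now bears N7 beside its methyl group and makes acetamidine, with the double bond to nitrogen on that same carbon.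

Measured from the separated molecules, the two barriers share one level, B3LYP-D3(BJ)/def2-SVP, which also gave geometries and harmonic frequencies; each gas counts as ideal, 1 atm, 298.15 K; in this class two molecules meet at the saddle point. From electronic to Gibbs free energy a barrier adds three changes: zero-point energy, thermal enthalpy, and entropy times minus the temperature. In electronic energy the barrier is 76.2 kcal/mol, in free energy 86.6 kcal/mol: this step's correction comes to +10.4 kcal/mol. +13.0 kcal/mol is the entropy term by itself: where two molecules moved and turned freely, one unit does so at the saddle point, and the rest has become vibration. 60 of this class's steps give a median correction of +11.3 kcal/mol; their middle four fifths span +8.1 kcal/mol to +12.3 kcal/mol; the step told here lies inside that range. For a further step of the class: its electronic barrier plus 11.3 kcal/mol, margin 3.2 kcal/mol: enough in at least four of five counted steps. This step's own sum, 87.5 kcal/mol, misses the computed 86.6 kcal/mol by 0.9 kcal/mol: inside the margin.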